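The bonds to be made and broken are read from the reaction as drawn, `CC(=O)OCc1ccc(-[c:5]2[n:9][s:6][c:3](=O)[o:1]2)o1>>CC(=O)OCc1ccc([C:5]#[N+:9][S-:6])o1.O=[C:3]=[O:1]`: C5-O1 and S6-C3 break. The step drawn here, read from left to right, is a loss of carbon dioxide from a 1,3,4-oxathiazol-2-one to a nitrile sulfide.

The left side holds one molecule, which has a five-membered ring joined directly to a furan ring and carries no formal charge. The atoms of the five-membered ring are C5, N9, S6, C3 and O1, with N9 bonded to both C5 and S6, and O1 bonded to both C5 and C3. C3 is a carbonyl carbon: beyond its two ring partners it bears an oxygen outside the ring. C5 has a carbon of the furan as its third partner. On the furan's far side, at the other carbon next to the furan oxygen, stands a methylene group whose oxygen belongs to an acetate ester.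

The right side holds two molecules. No bond on this side joins two atoms that are unbonded on the left. In the nitrile sulfide, C5-N9 is drawn as a triple bond, N9 carries a formal positive charge and S6 a formal negative charge. S6 is the terminal atom of this chain, with N9 as its one partner. In carbon dioxide, C3-O1 rises to a double bond, and C3 has two oxygens as its partners. O1 is bonded to two carbons on the left and to C3 alone on the right.

Electronic energies in the gas phase are used throughout; by reaction energy is meant the difference between the separate, relaxed molecules of the two sides; both levels are run on one set of geometries, from B3LYP-D3(BJ)/def2-SVP. For this step the calculation gives a reaction energy of 8.7 kcal/mol at B3LYP/def2-SVP and of 13.2 kcal/mol at B3LYP-D3(BJ)/def2-SVP: the reaction energy shifts by +4.5 kcal/mol. Over 261 counted steps of this class, shifts run from +4.5 kcal/mol to +5.3 kcal/mol in eight cases of ten, with a median of +4.8 kcal/mol; among those counted, this step lies at the lower end of that span. With a further step of this class in hand, the estimate of the reaction energy at B3LYP-D3(BJ)/def2-SVP is the value at B3LYP/def2-SVP plus 4.8 kcal/mol, give or take 0.5 kcal/mol, that span's farthest reach from its median; such a margin covers the move from one level to the other and says nothing of the error left at the second. This step by the rule: 8.7 kcal/mol plus 4.8 kcal/mol comes to 13.5 kcal/mol; at B3LYP-D3(BJ)/def2-SVP the calculation gives 13.2 kcal/mol, 0.3 kcal/mol away, inside the margin.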